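Question: for the hydrogen shift `c1n2[c:1]([n:5][cH:7]1)[CH2:9]C2>>C1=[CH:7][N-:5][C@@H:1]2N1C[CH+:9]2`, where on the path does the transition state lie, how high is the barrier, and how do the two bonds to the moving hydrogen change along the way?

The reactant `[cH:7]1cn2[c:1]([n:5]1)[CH2:9]C2` is a five-membered ring with two nitrogen atoms, fused to a four-membered ring. C1 is the ring carbon that sits between the two nitrogen atoms, one of them N5, and it is also a member of the small ring. C9 is its neighbour in the small ring, a saturated carbon that carries H9 and is joined on its other side to a methylene group. N5 is bonded to C1 and to C7, a ring carbon with one hydrogen. In the step, C9-H9 breaks and C1-H9 forms. The product `[CH:7]1=CN2C[CH+:9][C@@H:1]2[N-:5]1` is drawn with a tetrahedral C1 that bears H9, a formal negative charge on N5 and a formal positive charge on C9.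

From these structures the forecaster reasoned that the product pays for several things at once. It should lose the stabilisation of the five-membered ring, and it would carry a poorly stabilised cation at C9 beside an anion at N5 that the forecaster mistakenly took to be unstabilised, though it is conjugated with the ring's double bond. The forecaster concluded that the product would lie high above the reactant, and that the barrier would lie above the product still. The forecaster inferred that the transition state should be late, with the hydrogen already close to C1. On the sequence, the forecaster argued that C9-H9 would have to stretch first, since H9 starts on C9 and a flat C1 would need to pyramidalise to accept it. The forecaster pictured no intermediate and no hidden second event, so that the path should run in one stage.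

Now the path itself, from the reactant end. Two conventions come beforehand. For the energies, the level is B3LYP-D3(BJ)/def2-SVP in the gas phase and the energies are given in electronic energy, unless something else is named; a barrier is counted from the minimum at the reactant end of the path. For the electronic quantities, the charges are IAO charges and the bond orders are of Wiberg's kind, in the IAO basis.

The place to look at near the start of the stretch is H9 and its distances to the two carbon atoms: at 5% of the stretch of the path in which the bonds change the electronic energy at B3LYP-D3(BJ)/def2-SVP in the gas phase is 41.9 kcal/mol above the minimum at the reactant end of the path, with C1-H9 at 1.70 Å (bond order 0.04), C9-H9 at 1.13 Å (0.87).

Next, the location of the saddle point. In the calculation, the transition state lies at 59% of the stretch of the path in which the bonds change. Regarding its position, the blind forecast that the transition state would be late holds: judged by how far the bond changes have come, the transition state is late.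

How high is the top? The path passes over a barrier in electronic energy above the minimum at the reactant end of the path at B3LYP-D3(BJ)/def2-SVP in the gas phase that comes to 81.4 kcal/mol. A single-point energy on the same geometries yields a barrier in electronic energy above the minimum at the reactant end of the path at ωB97M-V/def2-TZVP//B3LYP-D3(BJ)/def2-SVP in the gas phase that comes to 85.2 kcal/mol. As for the height, the blind forecast of 85.0 kcal/mol for the barrier in electronic energy above the minimum at the reactant end of the path at B3LYP-D3(BJ)/def2-SVP in the gas phase came out 3.6 kcal/mol too high.

Beyond the top, the same two distances and their bond orders are what to look at again: at 74% of the stretch of the path in which the bonds change the electronic energy at B3LYP-D3(BJ)/def2-SVP in the gas phase is 79.9 kcal/mol above the minimum at the reactant end of the path, with C1-H9 at 1.14 Å (bond order 0.72), C9-H9 at 1.72 Å (0.15).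

What remains is the manner in which the two bonds to H9 change. At the saddle point itself, at the transition state, C9-H9 and C1-H9 are about equally far along. The blind forecast that C9-H9 would change before C1-H9 along the path stays open: the calculation does not settle it. On the number of stages, the forecast that the path would run in one stage holds: along the path the bonds change in one stage.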